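The question is which bonds change when the nitrogen chain of `C/[N:7]=[N+:1](\C)[N-:5]C(=O)OC` meets the triple bond of `[CH:6]#[C:3]COC`, and how high the barrier of that step is.

Take the structures as drawn. The chain has three nitrogens in a row. N5 at one end carries the methoxycarbonyl group and a formal negative charge. N1 in the middle carries a methyl group and a formal positive charge. N7 at the other end carries the second methyl group and is joined to N1 by a double bond, while N5 and N1 are joined by a single bond. The partner is a terminal alkyne: C6 is the end carbon and carries a hydrogen, and C3 carries the methoxymethyl group.

The reaction as drawn is `COC(=O)[N-:5]/[N+:1](C)=[N:7]/C.COC[C:3]#[CH:6]>>COC[C:3]1=[CH:6][N:5](C(=O)OC)[N:1](C)[N:7]1C`.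

Now follow the labels across the arrow. N7 ends up on C3, so the nitrogen with the methyl group binds the carbon with the methoxymethyl group. N5 ends up on C6, so the nitrogen with the methoxycarbonyl group binds the carbon with the hydrogen. Two bonds form in the same step, N7-C3 and N5-C6. N7-N1 drops to a single bond, and C3-C6 goes from a triple bond to a double bond. Nothing breaks, and every atom of both partners stands in the product. The product holds a ring of five atoms as drawn: C3, C6, N5, N1 and N7. Each nitrogen keeps its group, and the formal charges on N5 and N1 are gone. At the saddle point the reacting atoms form a ring of five atoms. What remains is the height of the barrier for this step.

No structure was relaxed in a solvent: each number there rests on single points at the gas-phase geometries and is set against the gas phase; energies are electronic, at B3LYP-D3(BJ)/def2-SVP, the barrier counted from the complex of the two partners; 0.5 kcal/mol or less counts as about the same. The calculation gives a barrier of 19.3 kcal/mol in the gas phase for the step. The conductor-like model lowers the barrier by 0.2 kcal/mol in acetonitrile and lowers it by 0.1 kcal/mol in toluene: both count as about the same as in the gas phase. SMD lowers the barrier by 0.8 kcal/mol in acetonitrile and lowers it by 1.1 kcal/mol in toluene. For toluene SMD leaves the barrier 1.0 kcal/mol below the conductor-like model's, the larger of the two gaps between the models. By charge is meant the IAO charge. The labelled atoms are the three chain nitrogens N5, N1 and N7 and the two alkyne carbons C3 and C6, and at them N7-C3 and N5-C6 form, N7-N1 drops to a single bond and C3-C6 goes from a triple bond to a double bond. The labelled atoms bear 0.24 e less charge, whatever its sign, at the transition state than at the reactant end of the path. In every 100 steps computed alike whose labelled atoms bear over 0.10 e less charge, signs aside, at the transition state, acetonitrile in the conductor-like model lowers the barrier in 31, raises it in 34 and leaves it about the same in 35: this step belongs to the 35 with about the same barrier; in SMD acetonitrile lowers this step's barrier.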